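`COc1ccccc1[C:2]1=[CH:4][C@@H:5](C)[N:6]=[N:9][CH2:8]1`

What sits at the reacting atoms? C5 carries a methyl group and is bonded to N6. C8 is a methylene bonded to N9 and to C2. C2 carries an ortho-methoxyphenyl group and is doubly bonded to C4, which bears a hydrogen. N6 and N9 are joined by a double bond. The ring has six atoms.

The step as drawn is `COc1ccccc1[C:2]1=[CH:4][C@@H:5](C)[N:6]=[N:9][CH2:8]1>>COc1ccccc1[C:2](/[CH:4]=[CH:5]/C)=[CH2:8].[N:6]#[N:9]`. As drawn, from left to right, this step is a retro-Diels-Alder loss of dinitrogen from a 3,6-dihydropyridazine to a diene.

Which bonds have to change? C5-N6 breaks and C8-N9 breaks. C4-C2 drops to a single bond. C5-C4 rises to a double bond. C2-C8 rises to a double bond.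

What could be said before any calculation? From the structures one would expect the new triple bond, the opened ring and the conjugation of the diene with the methoxyphenyl ring to outweigh the two carbon-nitrogen bonds lost. That should make the step downhill. The forecaster reasoned that dinitrogen should leave more easily than an alkene because its triple bond would already be forming at the transition state. The forecaster thought that the methyl on C5 and the aryl group on C2 should lower the barrier by spreading charge or spin.

Those are expectations, and a sceptic wants figures with their terms stated. Energies are given in electronic energy at ωB97M-V/def2-TZVP//B3LYP-D3(BJ)/def2-SVP in the gas phase, unless something else is named, and a barrier is counted from the reactant at its lowest located minimum.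

How high is the saddle point? The calculation finds a barrier of 14.3 kcal/mol in electronic energy above the reactant at its lowest located minimum at ωB97M-V/def2-TZVP//B3LYP-D3(BJ)/def2-SVP in the gas phase. The blind forecast of 28.0 kcal/mol for the barrier in electronic energy above the reactant at its lowest located minimum at ωB97M-V/def2-TZVP//B3LYP-D3(BJ)/def2-SVP in the gas phase came out 13.7 kcal/mol too high.

But which barrier is meant? What does zero-point energy do? The step then shows a barrier of 12.5 kcal/mol in electronic energy with zero-point energy above the reactant at its lowest located minimum at ωB97M-V/def2-TZVP//B3LYP-D3(BJ)/def2-SVP in the gas phase.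

The enthalpy of activation is the heat content of the saddle point minus that of the reactant, with zero-point and thermal motion included. Here the step has a barrier of 12.7 kcal/mol in enthalpy above the reactant at its lowest located minimum at ωB97M-V/def2-TZVP//B3LYP-D3(BJ)/def2-SVP in the gas phase.

And free energy? The calculation reports a barrier of 12.2 kcal/mol in free energy (harmonic, 1 atm) above the reactant at its lowest located minimum at ωB97M-V/def2-TZVP//B3LYP-D3(BJ)/def2-SVP in the gas phase. Change the standard state and it has a barrier of 12.2 kcal/mol in free energy (harmonic, 1 M) above the reactant at its lowest located minimum at ωB97M-V/def2-TZVP//B3LYP-D3(BJ)/def2-SVP in the gas phase. Treat the low modes apart and it has a barrier of 12.2 kcal/mol in free energy (low modes after Grimme, 1 atm) above the reactant at its lowest located minimum at ωB97M-V/def2-TZVP//B3LYP-D3(BJ)/def2-SVP in the gas phase. Do both and it has a barrier of 12.2 kcal/mol in free energy (low modes after Grimme, 1 M) above the reactant at its lowest located minimum at ωB97M-V/def2-TZVP//B3LYP-D3(BJ)/def2-SVP in the gas phase.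

From where is all this counted? So far the zero has been the reactant at its lowest located minimum. The minimum at the reactant end of the path is a starting point of its own, and from there the step has a barrier of 12.6 kcal/mol in electronic energy above the minimum at the reactant end of the path at ωB97M-V/def2-TZVP//B3LYP-D3(BJ)/def2-SVP in the gas phase.

Where does the step lead? The path shows a -35.2 kcal/mol reaction energy in electronic energy between the minima at the two ends of the path at ωB97M-V/def2-TZVP//B3LYP-D3(BJ)/def2-SVP in the gas phase. It also shows a -30.8 kcal/mol reaction energy in electronic energy between the minima at the two ends of the path at B3LYP-D3(BJ)/def2-SVP in the gas phase. The calculation reports a -34.4 kcal/mol reaction energy in electronic energy between the separate, relaxed molecules of the two sides at ωB97M-V/def2-TZVP//B3LYP-D3(BJ)/def2-SVP in the gas phase. The blind forecast of -42.0 kcal/mol for the reaction energy in electronic energy between the separate, relaxed molecules of the two sides at ωB97M-V/def2-TZVP//B3LYP-D3(BJ)/def2-SVP in the gas phase came out 7.6 kcal/mol too low.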